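`C[N:2]=[C:5]=Nc1c(F)c(F)c(F)c(F)c1F.[O:6]=[CH:9][OH:1]`

Which of the bonds N2-H1, C5-O6 and O1-H1 are made and which are broken in `C[N:2]=[C:5]=Nc1c(F)c(F)c(F)c(F)c1F.[O:6]=[CH:9][OH:1]>>C[NH:2]/[C:5](=N/c1c(F)c(F)c(F)c(F)c1F)[O:6][CH:9]=[O:1]`? As drawn, from left to right, this step is an addition of a carboxylic acid to a carbodiimide over a ring of six, giving the O-acylisourea. The bonds N2-H1 and C5-O6 have to be made, and O1-H1 has to be broken. The left side holds two separate molecules. The first is a carbodiimide with C5 as its central carbon. Its nitrogen N2 carries a methyl group, and its second nitrogen carries a pentafluorophenyl ring with fluorine on all five free ring positions. The second molecule is formic acid, with a hydrogen on its carbon C9, a carbonyl oxygen O6, and a hydroxyl oxygen O1 that holds H1. The right side holds one molecule, formed from all the atoms of the two. In it the former H1 is bonded to N2. O6 is the atom that joins C5 to the acid's carbon C9, and the oxygen that gives up H1 is a different atom from the one that takes the bond to C5. N2-C5 drops to a single bond. O6-C9 drops to a single bond. C9-O1 rises to a double bond, which leaves C9 as a formyl carbon on O6. With its hydrogen gone, O1 ends as the carbonyl oxygen of that formyl group. Throughout this class two molecules become one; geometries, harmonic frequencies and energies are all computed at B3LYP-D3(BJ)/def2-SVP in the gas phase; a reaction energy here is the product side's energy less the reactant side's, taken between the separate, relaxed molecules of the two sides; free energies are for ideal gases at 298.15 K, each species at 1 atm; the entropy term of a correction is minus that temperature times the change of entropy, so a loss of entropy gives it a plus sign. In electronic energy the reaction energy is -22.3 kcal/mol, in free energy -6.5 kcal/mol: this step's correction comes to +15.8 kcal/mol. Two molecules end as one, so free motion has turned into vibration: the entropy term alone comes to +13.6 kcal/mol; the remaining +2.2 kcal/mol of the correction comes from zero-point energy and thermal enthalpy. For the 30,148 computed steps of whatever class in which two molecules become one, the largest with 28 non-hydrogen atoms, the corrections have their median at +18.1 kcal/mol; +16.0 kcal/mol to +19.8 kcal/mol holds four in five; without a class to go by, the rule by the count of molecules gives the estimate: the electronic reaction energy plus 18.1 kcal/mol, with a margin of 2.1 kcal/mol. That count is mostly of cycloadditions, though, and a whole class of any kind can lie outside its margin, often at about 15 kcal/mol. For the 71 steps counted in this class alone the correction has a median of +15.3 kcal/mol and spans +14.6 kcal/mol to +16.4 kcal/mol in four cases of five; this step's own correction lies inside that range. With the class known, add 15.3 kcal/mol to a further step's electronic reaction energy to get the one in free energy, with a margin of 1.1 kcal/mol, that range's farthest reach from its median, which covers at least four in five of the counted steps; a margin here is on the correction alone, not on the reaction energy's own accuracy. For this step the estimate by the count of molecules is -4.2 kcal/mol, the computed value -6.5 kcal/mol: 2.3 kcal/mol away, outside the count's margin of 2.1 kcal/mol. The class's rule on this step: -22.3 kcal/mol plus 15.3 kcal/mol gives -7.0 kcal/mol, which lies 0.5 kcal/mol from the computed -6.5 kcal/mol, inside the class's margin of 1.1 kcal/mol; here the class's rule comes nearer.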